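`[CH:8]#[CH:7].C1CC1O[BH:6]OC1CC1`

C8-B6, C7-H6 and B6-H6 are the bonds to look for in this reaction: `[CH:8]#[CH:7].C1CC1O[BH:6]OC1CC1>>C1CC1O[B:6](OC1CC1)[CH:8]=[CH2:7]`. The step drawn here, read from left to right, is a hydroboration of an alkyne by a free monomeric borane, boron and hydrogen adding to one side over four centres. One molecule is acetylene: C8 and C7 are joined by a triple bond, and each carries one hydrogen and nothing else. The other is a borane: B6 carries H6 and two oxygen atoms, and each oxygen leads on to a cyclopropyl group, a ring of three carbons. Each of these rings is joined to its oxygen through one ring carbon. Neither molecule carries a formal charge. The reacting atoms are the two alkyne carbons, boron and H6, four in all. C8-B6 is the new bond at boron, and it takes the place of B6-H6, which breaks. H6 ends up on C7, where C7-H6 forms. In the product C8-C7 is a double bond, a vinyl group on boron: C8 bears B6 and one hydrogen, and C7 bears two hydrogens, one of them the former H6. Gas phase, electronic energies, barriers from the separated molecules; the geometries come from B3LYP-D3(BJ)/def2-SVP. At B3LYP/def2-SVP this step's barrier is 35.3 kcal/mol, at B3LYP-D3(BJ)/def2-SVP 29.6 kcal/mol: a move by -5.7 kcal/mol. Computed alike, 126 steps of its class show a median move of -6.3 kcal/mol; eight of ten are found in the span from -8.4 kcal/mol to -5.3 kcal/mol: this step lies inside that span. For a next step of this class computed alike, add the class's median to its barrier at B3LYP/def2-SVP and allow 2.1 kcal/mol either way for the barrier at B3LYP-D3(BJ)/def2-SVP: in eight of ten cases or more a counted step stayed within the allowance. Left as it stands, this step's 35.3 kcal/mol at B3LYP/def2-SVP lies 5.7 kcal/mol from its barrier at B3LYP-D3(BJ)/def2-SVP; the sum with the median, 29.0 kcal/mol, is 0.6 kcal/mol off, within the allowance. This step belongs to the 126 steps counted.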